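Which bonds have to be made and broken in `[CH:2]#[N+:8][NH-:4].Clc1cccc([C:6]#[N:9])c1>>Clc1cccc(-[c:6]2[nH:4][n:8][cH:2][n:9]2)c1`, and what stands on each side of this step?

C2-N9 and N4-C6 have to be made, and these two bonds are the new ones on the product side. As drawn, from left to right, this step is a 1,3-dipolar cycloaddition of a nitrile imine to a cyano group.

The left side holds two molecules. `[CH:2]#[N+:8][NH-:4]` is the parent nitrile imine: C2 carries one hydrogen and a triple bond to N8, and N8 is joined by a single bond to N4, which carries one hydrogen. As drawn, N8 has a formal positive charge and N4 a formal negative charge. `[N:9]#[C:6]c1cccc(Cl)c1` is a benzene ring with a chlorine and, meta to it, a cyano group, in which C6 is triple-bonded to N9.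

The right side holds one molecule, `Clc1cccc(-[c:6]2[n:9][cH:2][n:8][nH:4]2)c1`, a triazole in which C6, N4, N8, C2 and N9 make up a ring of five atoms. The formal charges on N8 and N4 are gone. As drawn, no bond breaks outright: C2-N8 and N9-C6 are triple bonds on the left, and each is a double bond in a Kekulé drawing of the ring. The chlorophenyl group stands on C6, next to N4.

The two reaction energies told here are taken between the separate, relaxed molecules of the two sides, as the product side's energy less the reactant side's; the class is one in which two molecules become one; energies, geometries and harmonic frequencies alike come from B3LYP-D3(BJ)/def2-SVP, gas phase. For this step the calculation gives a reaction energy of -83.9 kcal/mol in electronic energy and of -77.5 kcal/mol with zero-point energy: its correction is +6.4 kcal/mol. Zero-point energy is what vibrations hold even at absolute zero; one molecule made from two has more vibrations than the two had together. Across all classes, over 22,029 computed steps in which two molecules become one (none larger than 28 non-hydrogen atoms), the corrections have their median at +4.5 kcal/mol; +3.4 kcal/mol to +5.6 kcal/mol holds four in five; without a class to go by, the estimate is the electronic reaction energy plus 4.5 kcal/mol, give or take 1.1 kcal/mol. That margin comes from the classes counted, most of them cycloadditions, and holds less often outside them. Counting this class alone, 63 steps give a median correction of +5.4 kcal/mol, four in five between +5.0 kcal/mol and +6.5 kcal/mol; the step told here stands inside that range. For a further step of the class: add 5.4 kcal/mol to its electronic reaction energy to obtain the one with zero-point energy; margin 1.1 kcal/mol (how far that range reaches from its median); neither margin says how accurate a reaction energy is at this level: each measures the spread of the correction. Here the rule by the count of molecules yields -79.4 kcal/mol and the calculation -77.5 kcal/mol: a gap of 1.9 kcal/mol, outside that rule's margin of 1.1 kcal/mol. By the class's median, -83.9 kcal/mol plus 5.4 kcal/mol, the estimate for this step is -78.5 kcal/mol: a gap of 1.0 kcal/mol to the computed -77.5 kcal/mol, inside the class's margin of 1.1 kcal/mol; of the two the class's rule lands nearer.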